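A: Two bonds have to break in `CCC[C:8]1=[CH:7][C@@H:5](C)[O:4][C:6](=O)[CH2:1]1>>CCC[C:8](/[CH:7]=[CH:5]/C)=[CH2:1].O=[C:6]=[O:4]`: C1-C6 and C5-O4. No new link joins atoms that were apart. Everything else is a change of bond order among atoms already bonded.

B: Where do those two bonds sit in the ring?

A: Walk round the six-membered ring of `CCC[C:8]1=[CH:7][C@@H:5](C)[O:4][C:6](=O)[CH2:1]1`: C8, C7, C5, O4, C6, C1, and back to C8. C8 carries the propyl chain and is double-bonded to C7. C5 carries the methyl group and is the stereocentre. O4 is the ring oxygen of the ester, C6 is its carbonyl carbon, and C1 is the methylene between C6 and C8. The two bonds to be cut flank O4-C6, so the fragment cut out is C6 with its two oxygens.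

B: What does that fragment become?

A: It leaves as carbon dioxide, `O=[C:6]=[O:4]`, in which O4-C6 rises to a double bond. The four carbons C1, C8, C7 and C5 stay behind as an open chain, the diene `C=C(/C=C/C)CCC`.

B: And the double bonds in that chain?

A: C1-C8 rises to a double bond, C7-C5 rises to a double bond, and C8-C7 drops to a single bond. C8 keeps the propyl chain and C5 keeps the methyl group, but C5 is a stereocentre no longer, and the double bond at C5 is drawn trans.

B: So one molecule gives two, and the ring is gone. How high is the saddle point on that path?

A: Energies are electronic, at B3LYP-D3(BJ)/def2-SVP; the barrier is counted from the minimum at the reactant end of the path; each number in a solvent rests on single points at the gas-phase geometries and is set against the gas phase; 0.5 kcal/mol or less counts as about the same.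

B: For this ring opening, the calculation arrives at a barrier of 32.5 kcal/mol in the gas phase.

A: The conductor-like model lowers the barrier by 3.6 kcal/mol in acetonitrile and lowers it by 1.8 kcal/mol in toluene.

B: SMD lowers the barrier by 2.7 kcal/mol in acetonitrile and lowers it by 1.1 kcal/mol in toluene.

A: For acetonitrile SMD leaves the barrier 0.9 kcal/mol above the conductor-like model's, the larger of the two gaps between the models.

B: Charges are IAO charges.

A: The labelled atoms are the ring atoms C1, C8, C7, C5, O4 and C6 as drawn, and at them C1-C6 and C5-O4 break, C1-C8, C7-C5 and O4-C6 rise to double bonds, and C8-C7 drops to a single bond.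

B: At the transition state the labelled atoms bear 0.22 e more charge, signs aside, than at the reactant end of the path. In every 100 steps computed alike whose labelled atoms bear over 0.10 e more charge, signs aside, at the transition state, acetonitrile in the conductor-like model lowers the barrier in 64, raises it in 16 and leaves it about the same in 20: this step belongs to the 64 with the lower barrier; in SMD acetonitrile lowers this step's barrier.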